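Note to self, so I can redo this one cold. The forecaster saw the structures, the bonds that change, the level and the medium. What it could not see was any number of the calculation.

The step as drawn: `Cl[C:2]1=[CH:8][CH:5]=[CH:4]CC1.C[C:9]#[C:7]C#N>>C[C:9]1=[C:7](C#N)[C@@:2]2(Cl)CC[C@@H:4]1[CH:5]=[CH:8]2`.

The step drawn here, read from left to right, is a Diels-Alder reaction with an alkyne as the dienophile.

Partner A is `Cl[C:2]1=[CH:8][CH:5]=[CH:4]CC1`, which bears C2, C4, C5 and C8, and partner B is `C[C:9]#[C:7]C#N`, which bears C7 and C9.

Reading the drawing: C2 carries the chlorine, C7 the cyano group and C9 the methyl group, while C4 carries only hydrogen. Two new bonds form, C2-C7 and C4-C9, and a bridged bicyclic skeleton closes. C8-C5 rises to a double bond, C2-C8 and C5-C4 each drop to a single bond, and C7-C9 drops from a triple to a double bond.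

The forecaster reasoned that the cyano group would place the larger acceptor coefficient on C9. It reasoned that the chlorine on C2 would push the larger donor coefficient toward C4. The forecaster concluded that C4-C9 would be the matched pair and would run ahead at the transition state. The forecaster argued that C2-C7 would lag and stay noticeably longer because both of its carbons carry a substituent. Two strong new sigma bonds should make the step strongly exothermic. The forecaster concluded that the transition state would sit early with both forming bonds still long. The forecaster thought that the cyano group would activate the alkyne, but that partner A would be only modestly activated and that its ring would have to pucker. The forecaster inferred its barrier from that balance.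

Now the calculation. The saddle point carries a single imaginary frequency of 417i cm-1.

Start with the bond at the chlorine carbon, where the optimised structure has a C2-C7 distance of 2.57 Å at the transition state. The forecast of 2.40 Å for C2-C7 is 0.17 Å shorter than the calculated value.

The other forming bond comes next, with a C4-C9 distance of 2.08 Å. The forecast of 2.15 Å for C4-C9 is 0.07 Å longer than the calculated value and counts as a hit.

For scale, the closed bicycle has a C2-C7 distance of 1.53 Å at the product end of the path and a C4-C9 distance of 1.52 Å.

How far have the bonds come? By bond order is meant the Wiberg bond order in the IAO basis, by charge the IAO charge, at B3LYP-D3(BJ)/def2-SVP. The two forming bonds stand at C2-C7 with a bond order of 0.18 at the transition state and C4-C9 with a bond order of 0.40. Inside partner A the computed structure has C8-C5 with a bond order of 1.34, C2-C8 with a bond order of 1.52 and C5-C4 with a bond order of 1.44. On partner B there is C7-C9 with a bond order of 2.26.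

C2-C7 has made 19% of its change in bond order, and C4-C9 has made 40% of its change in bond order. On average the two forming bonds stand at 30% of their change in bond order. The blind forecast that the transition state would be early holds: this is an early transition state.

Now the sequence along the path. Along the path C4-C9 changes before C2-C7, and along the path the bonds change in one stage. The two forming bonds are tied together by a synchronicity of 0.65 at the transition state. Then the motion across the saddle point. C4-C9 makes up 76% of the stretching of the two forming bonds in the imaginary mode.

On the frontier orbitals, the gap from the HOMO of partner A to the LUMO of partner B at B3LYP-D3(BJ)/def2-SVP, 4.7 eV, is smaller than the gap from the HOMO of partner B to the LUMO of partner A at B3LYP-D3(BJ)/def2-SVP, 6.9 eV.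

Time for energies. The level is ωB97M-V/def2-TZVP//B3LYP-D3(BJ)/def2-SVP in the gas phase, the energies are given in electronic energy and a barrier is counted from the separated molecules, unless something else is named. Over the whole step the calculation arrives at a reaction energy of -50.5 kcal/mol between the separate, relaxed molecules of the two sides, in electronic energy at ωB97M-V/def2-TZVP//B3LYP-D3(BJ)/def2-SVP in the gas phase.

The cost of reaching the saddle point splits by partner. The 16.7 kcal/mol of electronic energy to distort partner A, the 15.9 kcal/mol of electronic energy to distort partner B and the electronic interaction energy of -16.2 kcal/mol between them add up to the barrier of 16.4 kcal/mol in electronic energy above the separated molecules at B3LYP-D3(BJ)/def2-SVP in the gas phase.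

Finally the height of the climb, which comes out as a barrier that comes to 23.4 kcal/mol above the separated molecules, in electronic energy at ωB97M-V/def2-TZVP//B3LYP-D3(BJ)/def2-SVP in the gas phase. The blind forecast of 22.0 kcal/mol for the barrier in electronic energy above the separated molecules at ωB97M-V/def2-TZVP//B3LYP-D3(BJ)/def2-SVP in the gas phase lies 1.4 kcal/mol under the calculated value and counts as a hit.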